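Problem. The open-chain diene closes to a cyclobutene: `C/[C:6](N)=[CH:4]/[C:5](O)=[C:1](\C)N>>C[C@@:6]1(N)[CH:4]=[C:5](O)[C@:1]1(C)N`. How high is the barrier of this step, and what is its reaction energy? Convention for the answer: energies are given in electronic energy at B3LYP-D3/TZVP in the gas phase, unless something else is named, and a barrier is counted from the reactant as the data set optimised it on its own. The RGD1 data set gives the energies, at B3LYP-D3/TZVP; ours, on the set's geometries, are the bond orders and charges, at B3LYP-D3(BJ)/def2-SVP; the set assigned the saddle point to this reaction with a trained classifier, and it reports no path followed from it at a DFT level.

Solution. I read the two drawn structures side by side. In the reactant `C/[C:6](N)=[CH:4]/[C:5](O)=[C:1](\C)N` the four labelled carbons make a chain, C1 to C5 to C4 to C6. C1 carries a methyl group and an amino group, C5 carries the hydroxyl group, C4 carries a hydrogen, and C6 again carries a methyl group and an amino group. The double bonds are drawn between C5 and C1 and between C6 and C4, with a single bond between them. In the product `C[C@@:6]1(N)[CH:4]=[C:5](O)[C@:1]1(C)N` the same four carbons make a ring. The two chain termini are now bonded, so C1-C6 forms. C5-C1 drops to a single bond, C6-C4 drops to a single bond, and C5-C4 rises to a double bond. That makes four changing bonds, one of them new, and nothing breaks outright. The reacting atoms at the saddle point form a ring of four atoms.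

That leaves these questions. How close are the two termini at the saddle point, and how much of a bond is there between them? How far have the three bonds of the chain exchanged their character? Does any charge build up on the termini? Where does the saddle point sit between the two sides? And then the energies.

A note on definitions: bond orders are Wiberg bond orders in the IAO basis and charges are IAO charges, at B3LYP-D3(BJ)/def2-SVP on the data set's geometries. For the new bond the calculation gives a C1-C6 distance of 2.24 Å at the transition state and a bond order of 0.41 for C1-C6. As a share, C1-C6 has made 45% of its change in bond order. For the chain, the calculation gives a bond order of 1.21 for C5-C1, a bond order of 1.26 for C6-C4 and a bond order of 1.52 for C5-C4. On the termini it puts 0.07 e on C1 and 0.12 e on C6. On position, this is a central transition state.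

Now, how high? For the ring closure the calculation gives a barrier of 51.5 kcal/mol in electronic energy at B3LYP-D3/TZVP in the gas phase (above the reactant as the data set optimised it on its own). Where does the cyclobutene stand against the open diene? The calculation gives a reaction energy in electronic energy at B3LYP-D3/TZVP in the gas phase (between the molecules of the two sides, each as the data set optimised it on its own) that comes to 24.2 kcal/mol. What does the way back, ring opening, cost? Here the calculation gives a reverse barrier in electronic energy at B3LYP-D3/TZVP in the gas phase (above the product as the data set optimised it on its own) that comes to 27.4 kcal/mol.

In short: a barrier of 51.5 kcal/mol in electronic energy at B3LYP-D3/TZVP in the gas phase (above the reactant as the data set optimised it on its own); a reaction energy of 24.2 kcal/mol in electronic energy at B3LYP-D3/TZVP in the gas phase (between the molecules of the two sides, each as the data set optimised it on its own).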